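What changes in this boron compound, and how far does its barrier shift between two kinds of calculation?

Start with the groups on and next to the reacting atoms, in the reaction as drawn: `C[B:5](C)[CH2:3]/[CH:6]=[CH:9]\c1ccc([N+](=O)[O-])cc1>>C[B:5](C)[C@H:9](c1ccc([N+](=O)[O-])cc1)[CH:6]=[CH2:3]`. As drawn, from left to right, this step is a 1,3-borotropic shift of an allylboron compound.

In the reactant, B5 carries two methyl groups and the methylene carbon C3, which gives boron three carbon neighbours and nothing else. C3 carries two hydrogens and is joined to C6. C6 and C9 are the two ends of the double bond, and each bears one hydrogen. C9 also carries a benzene ring, and that ring has a nitro group at the position para to C9. The double bond is drawn cis: C3 on C6 and the ring on C9 stand on the same side. The nitro group holds the formal charges of the molecule, plus on nitrogen and minus on one oxygen, and they cancel.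

Four atoms take part: B5, C3, C6 and C9. B5-C9 forms and B5-C3 breaks, so boron ends up at the other end of the three-carbon chain. C3-C6 rises to a double bond, and C6-C9 drops to a single bond. The two methyl groups stay on boron, and the ring stays on C9.

The product has a new terminal double bond, with C3 as a methylene end. C9 now bears hydrogen, the ring, B5 and C6, four different groups, and it is drawn as a stereocentre with one configuration.

Geometries from B3LYP-D3(BJ)/def2-SVP; on them electronic energies in the gas phase, barriers from the reactant at its lowest located minimum. This step's barrier reads 16.7 kcal/mol at B3LYP-D3(BJ)/def2-SVP and 18.5 kcal/mol at B3LYP-D3(BJ)/def2-TZVP, a move by +1.8 kcal/mol. The class's own record, 49 steps computed alike: a median move of +2.2 kcal/mol, eight of ten from +1.6 kcal/mol to +2.6 kcal/mol: this step lies inside that span. The barrier at B3LYP-D3(BJ)/def2-SVP with the class's median added came within 0.6 kcal/mol of the barrier at B3LYP-D3(BJ)/def2-TZVP in eight of ten or more of these steps: allow for as much on a next step of the class. This step's own sum, 18.9 kcal/mol, misses its barrier at B3LYP-D3(BJ)/def2-TZVP by 0.4 kcal/mol: within the allowance; without the median added the miss is 1.8 kcal/mol; this step is one of the 49 steps counted.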